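`C[C:1](C)=[NH:5].N[CH:2](N)O`

Student: When the C2-H2 bond of `N[CH:2](N)O` adds across the imine `C[C:1](C)=[NH:5]`, what happens along the way, and how high is the climb?

Tutor: Start with what the drawings show. C2 carries two amino groups, a hydroxyl group and the hydrogen H2. C1 carries two methyl groups and is doubly bonded to N5, which has one hydrogen of its own. In the product `C[C:1](C)([NH2:5])[C:2](N)(N)O` the two carbons are joined and N5 has become an amino group. Reading the two sides against each other gives the list of changes: C2-C1 forms, H2-N5 forms, C2-H2 breaks, and C1-N5 drops to a single bond. The four reacting atoms C2, H2, N5 and C1 make up a ring of four atoms at the transition state.

Before any number, here is how a forecaster who saw only these structures thought about it. The forecaster reasoned, mistakenly, that the three heteroatom groups on C2 push electron density onto that carbon, so that it could bear negative character once H2 is loosened; in fact they withdraw inductively from this saturated carbon, and their lone pairs would stabilise a positive charge there, not a negative one. It reasoned that N5 is basic and would take up H2 as a proton. From this it expected C2-H2 to change before C2-C1, with the two carbons joining only afterwards. The forecaster thought that the two methyl groups on C1 would push the carbon-carbon closure toward the end. The path should then run in two stages through a single saddle, hydrogen shift and then closure. The forecaster judged the closure to be the hard part, so the transition state was expected to be late. The forecaster assumed that a four-centre arrangement lines up its orbitals poorly, and it expected a barrier to suit, softened by the groups on C2.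

Now walk the path. Two conventions are needed. On the energies: unless something else is named, an energy here is an electronic energy at B3LYP-D3(BJ)/def2-SVP in the gas phase, and a barrier is counted from the complex of the two partners. On the bonds: the charges are IAO charges and the bond orders are of Wiberg's kind, in the IAO basis.

Look at a point on the way up, and ask where H2 stands between C2 and N5 and how far apart the two carbons are: 25% into the stretch of the path in which the bonds change, the electronic energy at B3LYP-D3(BJ)/def2-SVP in the gas phase stands at 57.1 kcal/mol above the complex of the two partners; C2-C1 is 2.30 Å long (bond order 0.04), H2-N5 is 1.80 Å long (0.01), C2-H2 is 1.11 Å long (0.64).

Where is the top? In the calculation, the transition state comes at 42% of the stretch of the path in which the bonds change. As to its position, the blind forecast that the transition state would be late does not hold: judged by how far the bond changes have come, the transition state is central.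

How high is it? The saddle point stands for a barrier in electronic energy above the complex of the two partners at B3LYP-D3(BJ)/def2-SVP in the gas phase that comes to 85.6 kcal/mol. A single-point energy on the same geometry gives a barrier in electronic energy above the complex of the two partners at ωB97M-V/def2-TZVP//B3LYP-D3(BJ)/def2-SVP in the gas phase that comes to 89.0 kcal/mol. The blind forecast of 38.0 kcal/mol for the barrier in electronic energy above the complex of the two partners at B3LYP-D3(BJ)/def2-SVP in the gas phase was 47.6 kcal/mol too low.

Next, go beyond the saddle and put the same questions to the same three bonds on the product side: 78% into the stretch of the path in which the bonds change, the electronic energy at B3LYP-D3(BJ)/def2-SVP in the gas phase stands at 27.4 kcal/mol above the complex of the two partners; C2-C1 is 2.13 Å long (bond order 0.69), H2-N5 is 1.03 Å long (0.91), C2-H2 is 2.35 Å long (0.00).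

What remains is how the changes are spread along the path. For the hydrogen's old bond, C2-H2 reaches half of its change at 32% of the stretch of the path in which the bonds change. For the new carbon-carbon bond, C2-C1 reaches half of its change at 50% of that stretch. On the sequence of these two, the blind forecast that C2-H2 would change before C2-C1 along the path has the numbers leaning in its favour: they put C2-H2 ahead, though not by enough on every measure for a firm call. Concerning the number of stages, the forecast that the path would run in two stages does not hold: along the path the bonds change in one stage.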